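`O=[C:3]1[CH2:6][C@:4](C2OCCO2)(C(F)(F)F)[O:5]1`

Two groups sit on C4 of the reactant in `O=[C:3]1[CH2:6][C@:4](C2OCCO2)(C(F)(F)F)[O:5]1>>O=[C:3]=[CH2:6].FC(F)(F)[C:4](C1OCCO1)=[O:5]`: a trifluoromethyl group and a cyclic group bonded through the carbon that stands between its two oxygens. C6, next to C4, is a methylene carbon, and C3, on the other side of C6, bears the carbonyl oxygen of the lactone. The step drawn here, read from left to right, is a [2+2] cycloreversion of a beta-lactone to a ketene and a carbonyl compound. The reactant `O=[C:3]1[CH2:6][C@:4](C2OCCO2)(C(F)(F)F)[O:5]1` holds two rings, one of four atoms and one of five. Its lactone ring runs from C3 through C6 and C4 to O5 and back to C3, and its stereocentre is C4. The product side holds two separate molecules. One is ketene, `O=[C:3]=[CH2:6]`, in which C3 stands between C6 and the carbonyl oxygen, with a double bond to each. The other is the carbonyl compound `FC(F)(F)[C:4](C1OCCO1)=[O:5]`, in which C4 carries O5 as its carbonyl oxygen and is no stereocentre. The bonds C6-C4 and O5-C3 are gone on the product side. No pair of atoms unbonded in the reactant is bonded in the products. C6-C3 rises to a double bond, and C4-O5 rises to a double bond. One set of geometries, optimised at B3LYP-D3(BJ)/def2-SVP, serves both levels; electronic energies in the gas phase are used throughout; a reaction energy is the difference between the separate, relaxed molecules of the two sides. For this step the calculation gives a reaction energy of 34.1 kcal/mol at B3LYP/def2-SVP and of 39.8 kcal/mol at B3LYP-D3(BJ)/def2-SVP; that is a shift of +5.7 kcal/mol. Over 167 counted steps of this class, the same change of level shifts the reaction energy by +5.4 kcal/mol in the median, by +3.8 kcal/mol to +6.6 kcal/mol in eight of ten; this step is among those counted and lies inside that span. With a further step of this class in hand, the estimate of the reaction energy at B3LYP-D3(BJ)/def2-SVP is the value at B3LYP/def2-SVP plus 5.4 kcal/mol, with a margin of 1.6 kcal/mol, as far as that span reaches from the median; that margin is on the change of level alone. For this step the rule yields 34.1 kcal/mol plus 5.4 kcal/mol, that is 39.5 kcal/mol; the calculation at B3LYP-D3(BJ)/def2-SVP has 39.8 kcal/mol; 0.3 kcal/mol apart, inside the margin.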